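The trimethylsilyl member is drawn as `C[Si](C)(C)/[CH:4]=[CH:1]\[CH:8]=[CH2:7].C[C:9]#[C:6]C#N>>C[Si](C)(C)[C@@H:4]1[CH:1]=[CH:8][CH2:7][C:6](C#N)=[C:9]1C` and the methoxy member as `CO/[CH:4]=[CH:1]\[CH:8]=[CH2:7].C[C:9]#[C:6]C#N>>CO[C@H:4]1[CH:1]=[CH:8][CH2:7][C:6](C#N)=[C:9]1C`.

Read from left to right, both reactions drawn here are of one class: each is a Diels-Alder reaction with an alkyne as the dienophile.

Both members share one alkyne and one carbon skeleton of the diene. The alkyne is a nitrile: its triple bond C6-C9 carries the cyano group on C6 and a methyl group on C9. The diene chain runs C7, C8, C1, C4, with double bonds C7-C8 and C1-C4 joined through C8-C1, and C7 is an unsubstituted methylene end. In both reactions two bonds form, C7-C6 and C4-C9, and no bond breaks. C7-C8 drops to a single bond, as does C1-C4; C8-C1 rises to a double bond, and C6-C9 drops from a triple to a double bond. The one group that is changed stands on C4: the trimethylsilyl member carries a silicon atom with three methyl groups there, and the methoxy member an oxygen atom with one methyl group. The group therefore sits directly on an atom that gains a bond, C4-C9. Each product is a six-membered carbocycle, C4, C1, C8, C7, C6, C9, with ring double bonds C8-C1 and C6-C9. In it C7 is a methylene group, C6 bears the cyano group, C9 the methyl group, and C4 is a stereocentre holding the trimethylsilyl or the methoxy group.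

Both members' barriers are counted from the separated molecules; the barriers are given at B3LYP-D3(BJ)/def2-SVP, in the gas phase, all of them; two barriers that lie 1.0 kcal/mol or less apart count as too close to call; one set of geometries, from B3LYP-D3(BJ)/def2-SVP, serves both kinds of energy, and the harmonic frequencies come from there too; 298.15 K and 1 atm, ideal gas, are the conditions of the free energies; two freely moving molecules have become one body at the saddle point, which trades translation and rotation for vibration, and the free energy counts this trade where the electronic energy does not.

In electronic energy one finds a barrier of 18.3 kcal/mol for the trimethylsilyl member and of 20.1 kcal/mol for the methoxy member; the gap is 1.8 kcal/mol, and the lower barrier is the trimethylsilyl member's.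

The barriers in free energy are 32.8 kcal/mol for the trimethylsilyl member and 34.7 kcal/mol for the methoxy member; between the two lies a gap of 1.9 kcal/mol, the trimethylsilyl member being the lower.

Between electronic energy and free energy the two barriers move by +14.5 kcal/mol (the trimethylsilyl member) and +14.6 kcal/mol (the methoxy member); the methoxy member's barrier less the trimethylsilyl member's makes a gap of +1.8 kcal/mol before the change and of +1.9 kcal/mol after, a move of 0.1 kcal/mol.

For the 215 pairs counted in this class, which 239 reactions make up, a gap moves by 0.4 kcal/mol in the median where a barrier moves by 12.5 kcal/mol (sizes alone), and by 0.7 kcal/mol or less in eight pairs of ten; the order that is called in electronic energy, in 138 pairs, stands in free energy in 126, is turned round in none and is too close to call in 12; this pair is among those counted.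

With a further pair of the class in view, what the gap is in electronic energy serves as the estimate in free energy, and eight of ten stay within 0.7 kcal/mol of that; a single barrier is another matter: its median move, 12.5 kcal/mol, is at least twice the gap's, 0.4 kcal/mol; none of these numbers says how accurate the harmonic treatment is.

For this pair the gap's move is 0.1 kcal/mol: within the 0.7 kcal/mol that covers eight cases of ten; and the order stands: the lower barrier is the trimethylsilyl member's in electronic energy and in free energy.

How often such an estimate holds was counted on some computed cases of the class; for further cases it may hold less often.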